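`C[C:9]1=[CH:3][CH:2]=[C:7](c2ccccc2F)[CH2:4][S:1](=O)(=O)[CH2:6]1`

The sulfonyl group, with S1 at its centre, sits between two methylene carbons, C4 and C6, in the step `C[C:9]1=[CH:3][CH:2]=[C:7](c2ccccc2F)[CH2:4][S:1](=O)(=O)[CH2:6]1>>C[C:9](/[CH:3]=[CH:2]\[C:7](c1ccccc1F)=[CH2:4])=[CH2:6].O=[S:1]=O`.

As drawn, from left to right, this step is a cheletropic loss of sulfur dioxide from a 2,7-dihydrothiepine 1,1-dioxide to a hexa-1,3,5-triene whose middle double bond is cis along the chain.

What lies next to those two methylene carbons? C4 is bonded to C7, which bears the ortho-fluorophenyl group. C6 is bonded to C9, which bears the methyl group. Each of C4 and C6 carries two hydrogens, and S1 carries two oxygens.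

How is the ring built? Its seven atoms, in order, are S1, C4, C7, C2, C3, C9 and C6. It holds two carbon-carbon double bonds, C7-C2 and C3-C9, joined through the single bond C2-C3. C2 and C3 each carry one hydrogen.

Which bonds break? Two bonds break, C4-S1 and C6-S1, and both of them end at S1. With them gone, the ring is open.

What happens to the carbon skeleton as drawn? C4-C7 rises to a double bond, and C9-C6 rises to a double bond. C2-C3 rises to a double bond as well. C7-C2 drops to a single bond, and C3-C9 drops to a single bond.

What is new in the products? C4 and C6 are now methylene ends of an open chain of six carbons, and S1 bears its two oxygens and no carbon.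

Geometries from B3LYP-D3(BJ)/def2-SVP; on them electronic energies in the gas phase, barriers from the reactant at its lowest located minimum.

From B3LYP/def2-SVP to B3LYP-D3(BJ)/def2-SVP this step's barrier goes from 21.0 kcal/mol to 22.2 kcal/mol: by +1.2 kcal/mol.

The class's own record, 109 steps computed alike: a median move of +1.6 kcal/mol, eight of ten from +0.8 kcal/mol to +1.8 kcal/mol: this step lies inside that span.

In eight of ten or more of these steps the class's median, added to the barrier at B3LYP/def2-SVP, gave the barrier at B3LYP-D3(BJ)/def2-SVP to within 0.8 kcal/mol: on a next step of the class computed alike allow for that much.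

If nothing is added, this step's barrier at B3LYP/def2-SVP is 1.2 kcal/mol off the one at B3LYP-D3(BJ)/def2-SVP; with the median added the sum reads 22.6 kcal/mol and misses by 0.4 kcal/mol: within the allowance.

This step belongs to the 109 steps counted. On the same geometries the more reliable ωB97M-V/def2-TZVP gives this step a barrier of 38.8 kcal/mol.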